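Student: Which bond closes the ring in this molecule, and how does the path run from one end to the other?

Tutor: Let us start with the drawing and take it atom by atom. Here is the step: `C[C:4]#[N+:9][N-:1][C:3](c1ccncc1)=[CH2:7]>>C[C:4]1=[N:9][N:1]=[C:3](c2ccncc2)[CH2:7]1`. On the left, C4 carries a methyl group and is joined by a triple bond to N9. N9 bears a formal positive charge. Next to it stands N1, with a formal negative charge, and N1 is bonded to C3. C3 carries a pyridine ring, bonded through a ring carbon, and it is joined by a double bond to C7. C7 is a methylene end with two hydrogens. The chain of reacting atoms therefore runs C4, N9, N1, C3, C7, with the methyl group on one terminus and the two hydrogens on the other.

As drawn, from left to right, this step is a 1,5-electrocyclisation of an N-vinyl nitrile imine.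

Now compare the two sides. On the right, C4-C7 is the new bond. The product holds a new five-membered ring and carries no formal charges. N1-C3 rises to a double bond, and C3-C7 drops to a single bond. C4-N9 is drawn as a triple bond on the left and as a double bond on the right. The methyl group stays on C4, and the pyridine ring stays on C3.

That is what the drawing offers, so let us turn to the path, starting from the reactant end. For the numbers below, the level is B3LYP-D3(BJ)/def2-SVP in the gas phase and the energies are given in electronic energy, unless something else is named; a barrier is counted from the minimum at the reactant end of the path. Throughout, bond orders are Wiberg bond orders in the IAO basis.

Watch C4-C7, the bond that closes the ring. 24% into the stretch of the path in which the bonds change, the electronic energy at B3LYP-D3(BJ)/def2-SVP in the gas phase stands at 17.6 kcal/mol above the minimum at the reactant end of the path; C4-C7 is 2.45 Å long (bond order 0.27).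

How high is the barrier? The climb comes out as a 17.8 kcal/mol barrier in electronic energy above the minimum at the reactant end of the path at B3LYP-D3(BJ)/def2-SVP in the gas phase. Beside it stands a 14.8 kcal/mol barrier in electronic energy above the minimum at the reactant end of the path at ωB97M-V/def2-TZVP//B3LYP-D3(BJ)/def2-SVP in the gas phase.

Where does the transition state lie? The transition state lies at 29% of the stretch of the path in which the bonds change.

How far has the bond change come there? Judged by how far the bond change has come at the transition state, 26% (under 40% early, over 60% late), the transition state is early; the per cent of the stretch says where it lies on the way, which is another measure.

Turn again to C4-C7, now on the product side of the barrier. 99% into the stretch of the path in which the bonds change, the electronic energy at B3LYP-D3(BJ)/def2-SVP in the gas phase stands at 25.8 kcal/mol below the minimum at the reactant end of the path; C4-C7 is 1.65 Å long (bond order 0.96). The point at 99% of that stretch is not the path's end: its energy stands 14.6 kcal/mol above the minimum at the product end of the path. For the step as drawn, the calculation gives a reaction energy of -40.4 kcal/mol in electronic energy between the minima at the two ends of the path at B3LYP-D3(BJ)/def2-SVP in the gas phase. With the geometries unchanged, a better level, ωB97M-V/def2-TZVP, gives this step a reaction energy of -50.8 kcal/mol.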